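Start with what you can read off the drawing: `CC(C)C/[N:7]=[C:3](\C)[O:8][C:2](C)=O`. N7 carries an isobutyl group and is double-bonded to C3. C3 carries a methyl group and O8, and O8 is tied to C2, the carbonyl carbon of an acetyl group. What happens to this molecule? The drawn reaction tells you: `CC(C)C/[N:7]=[C:3](\C)[O:8][C:2](C)=O>>CC(C)C[N:7]([C:2](C)=O)[C:3](C)=[O:8]`. N7-C2 forms, O8-C2 breaks, and the acetyl group moves from O8 to N7. C3-O8 rises to a double bond and C3-N7 drops to a single bond.

Now the one change. Swap the isobutyl group on N7 for a methoxymethyl group and you have `COC/[N:7]=[C:3](\C)[O:8][C:2](C)=O`. Everything else in the molecule stays as it was. Where does the change sit? Directly on N7, an atom that gains a bond, and the new ether oxygen stands two bonds from N7.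

What should a swap like that do? The forecaster reasoned that the step would turn on how willing N7 was to push its lone pair toward C2. The forecaster expected the isobutyl group to donate mildly. It reasoned that the ether oxygen would drain electron density from N7 and leave the lone pair less available. The forecaster expected the isobutyl member to have the lower barrier. It reasoned that the gap would be that of a remote inductive effect.

Time for energies. The level is ωB97M-V/def2-TZVP//B3LYP-D3(BJ)/def2-SVP in the gas phase and the energies are given in electronic energy, unless something else is named; a barrier is counted from the reactant at its lowest located minimum. Which member has which barrier? The blind forecast that the isobutyl member would have the lower barrier does not hold: the barrier in electronic energy above the reactant at its lowest located minimum at ωB97M-V/def2-TZVP//B3LYP-D3(BJ)/def2-SVP in the gas phase for the isobutyl member, 19.8 kcal/mol, is higher than that for the methoxymethyl member, 18.2 kcal/mol. And the size of the gap? The blind forecast of 1.5 kcal/mol for the gap by which the isobutyl member would lie below the other, both barriers taken in electronic energy above the reactant at its lowest located minimum at ωB97M-V/def2-TZVP//B3LYP-D3(BJ)/def2-SVP in the gas phase, came out 3.1 kcal/mol too large. Hold on to the plain difference from one member to the other: the barrier in electronic energy above the reactant at its lowest located minimum at ωB97M-V/def2-TZVP//B3LYP-D3(BJ)/def2-SVP in the gas phase of the isobutyl member lies 1.6 kcal/mol above that of the methoxymethyl member.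

Now you go to the two transition states and take the bonds one at a time. The charges are IAO charges and the bond orders are of Wiberg's kind, in the IAO basis, at B3LYP-D3(BJ)/def2-SVP. The group that changed stands on N7. The bond to ask about is N7-C2, the new bond. How long is it? The optimised structures have an N7-C2 distance of 1.89 Å at the transition state of the isobutyl member and an N7-C2 distance of 1.92 Å at the transition state of the methoxymethyl member.

Turn to the other side of C2, to O8-C2, the bond that breaks, and take in the two atoms at its ends as well. The two members are about the same in the O8-C2 distance, the charge on O8 and the charge on C2, all at the transition state. What about N7 itself? The charge on N7 at the transition state of the isobutyl member, -0.28 e, is more positive than that at the transition state of the methoxymethyl member, -0.34 e. Where do the two transition states stand on the path? The transition state is central in both members.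

Where does the step end? Both products carry two acetyl groups on N7. The reaction energy in electronic energy between the separate, relaxed molecules of the two sides at ωB97M-V/def2-TZVP//B3LYP-D3(BJ)/def2-SVP in the gas phase for the isobutyl member, -15.0 kcal/mol, is higher than that for the methoxymethyl member, -17.6 kcal/mol. Finally, set this beside the gap you already have: the barrier in electronic energy above the reactant at its lowest located minimum at B3LYP-D3(BJ)/def2-SVP in the gas phase for the methoxymethyl member, 16.4 kcal/mol, is lower than that for the isobutyl member, 18.3 kcal/mol.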